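Bonds to make and break in `C[C:4](=O)[NH:5][C:2](O)=[C:6](C)C>>[H]/[N:5]=[C:2](\O)[C:6](C)(C)[C:4](C)=O`: C4-C6 and N5-C4. A class here gathers steps in which the same bonds change; in this step a carbon-carbon bond forms, a carbon-nitrogen bond breaks, a carbon-nitrogen single bond becomes a double bond and a carbon-carbon double bond becomes a single bond; its fellow members are steps that start from one molecule, from two public data sets, recomputed here. In the steps of one class the same bonds change and the same ones share an atom; the members have at most 10 non-hydrogen atoms.

The reactant is one open-chain molecule with N5 at its centre, bearing one hydrogen and linking two carbons. On one side stands C4, the carbonyl carbon of an acetyl group. On the other stands C2, which carries a hydroxyl group and a double bond to C6. C6 bears two methyl groups and no hydrogen. Along the chain the reacting atoms run C4, N5, C2, C6. N5-C4 breaks, which parts the acetyl group from the nitrogen. C4-C6 forms, which puts that group on C6. N5-C2 rises to a double bond and C2-C6 drops to a single bond. At the saddle point C2, N5, C4 and C6 make up a ring of four atoms. The product is an imidic acid bearing a ketone: C6 now holds four carbons, two methyl groups, C2 and C4, and N5 holds one hydrogen beside C2.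

Measured from the minimum at the reactant end of the path, the two barriers share one level, B3LYP-D3(BJ)/def2-SVP in the gas phase, which also gave geometries and harmonic frequencies; in this class one molecule passes through the saddle point. Vibrations keep half a quantum each even at absolute zero: the zero-point energy; its change on the way to the saddle point goes into the barrier. A correction of -1.4 kcal/mol leads from this step's barrier of 49.3 kcal/mol in electronic energy to 47.9 kcal/mol with zero-point energy. The class is counted over 194 steps: their median correction is -2.3 kcal/mol, and four in five of them fall between -3.1 kcal/mol and -1.6 kcal/mol; the step told here lies over that range. With 2.3 kcal/mol taken off, the electronic barrier met the barrier with zero-point energy within 0.8 kcal/mol in at least four of five counted steps; the same serves for a further step of the class. Here: 47.0 kcal/mol with the median correction, 47.9 kcal/mol by the calculation: 0.9 kcal/mol apart, outside the margin.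

How often such an estimate holds was counted on some computed cases of the class; for further cases it may hold less often.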